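In the step `C[Se@@:4](=[O:3])[CH2:6]/[CH:8]=[CH:1]/c1ccccc1F>>C[Se:4][O:3][C@@H:1](c1ccccc1F)[CH:8]=[CH2:6]`, the selenium atom Se4 carries a methyl group and the oxygen O3, and it is joined to the methylene carbon C6. C6 is bonded to C8, C8 is drawn double to C1, and C1 bears an ortho-fluorophenyl ring. On the right-hand side O3 sits on C1, which keeps the ring and now also carries a vinyl group made of C8 and C6. Se4 starts with three neighbours and ends with two, the methyl carbon and O3. The drawing marks a defined configuration at Se4 on the left and at C1 on the right.

As drawn, from left to right, this step is a [2,3]-sigmatropic rearrangement of an allylic sulfoxide or selenoxide (the Mislow-Evans type).

Setting the two sides against each other, C1-O3 forms and C6-Se4 breaks. C8-C6 rises to a double bond, and C1-C8 drops to a single bond. Se4-O3 also drops to a single bond. The atoms C1, O3, Se4, C6 and C8 make up the ring of five atoms at the transition state. The drawing leaves open where that transition state lies, how high it stands and how the two bonds share the path.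

In the calculation, the level is B3LYP-D3(BJ)/def2-SVP in the gas phase and the energies are given in electronic energy, unless something else is named; a barrier is counted from the minimum at the reactant end of the path. Here bond orders are Wiberg bond orders in the IAO basis.

Where does the transition state lie? The transition state comes at 52% of the stretch of the path in which the bonds change. At this saddle point the bonds to read are C1-O3 and C6-Se4: at 52% of the stretch of the path in which the bonds change the electronic energy at B3LYP-D3(BJ)/def2-SVP in the gas phase is 8.0 kcal/mol above the minimum at the reactant end of the path, with C1-O3 at 2.11 Å (bond order 0.33), C6-Se4 at 2.61 Å (0.34). The climb to it comes out as a barrier in electronic energy above the minimum at the reactant end of the path at B3LYP-D3(BJ)/def2-SVP in the gas phase that comes to 8.0 kcal/mol. Beside it stands a barrier in electronic energy above the minimum at the reactant end of the path at ωB97M-V/def2-TZVP//B3LYP-D3(BJ)/def2-SVP in the gas phase that comes to 16.3 kcal/mol.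

How far have the two bonds come at the saddle point? The two forming and breaking bonds have made 44% of their change in bond order at the transition state, on average: by that measure (under 40% early, over 60% late) it is central; where it lies on the way, in per cent of the stretch, is another measure. Which of them has come further there? C6-Se4 is further along than C1-O3 at the transition state. Do C1-O3 and C6-Se4 change together or one after the other? Along the path C6-Se4 changes before C1-O3. Where along the stretch does each bond reach its midpoint? C6-Se4 is half changed at 47% of the stretch of the path in which the bonds change, and C1-O3 is half changed at 65% of that stretch. Along the path the bonds change in one stage.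

Then C1-O3 and C6-Se4 come up again on the far side of the saddle point: at 99% of the stretch of the path in which the bonds change the electronic energy at B3LYP-D3(BJ)/def2-SVP in the gas phase is 4.5 kcal/mol below the minimum at the reactant end of the path, with C1-O3 at 1.48 Å (bond order 0.88), C6-Se4 at 3.03 Å (0.04). Even so, the point at 99% of that stretch is not the path's end: its energy stands 7.4 kcal/mol above the minimum at the product end of the path. The calculation gives a -11.9 kcal/mol reaction energy in electronic energy between the minima at the two ends of the path at B3LYP-D3(BJ)/def2-SVP in the gas phase.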